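Two reactions to keep side by side:

`C/[N:4]=[N+:9](\C)[N-:7]C(=O)C(F)(F)F.c1cncc([C:6]#[CH:8])c1>>C[N:4]1[N:9](C)[N:7](C(=O)C(F)(F)F)[CH:8]=[C:6]1c1cccnc1`

`C/[N:4]=[N+:9](\C)[N-:7]C(=O)C(F)(F)F.COC[C:6]#[CH:8]>>COC[C:6]1=[CH:8][N:7](C(=O)C(F)(F)F)[N:9](C)[N:4]1C`

The two reactions shown share their class: either one, taken from left to right as drawn, is a 1,3-dipolar cycloaddition of an azimine to an alkyne.

One change separates the two structures: C6 carries a 3-pyridyl ring in the 3-pyridyl member and a methoxymethyl group in the methoxymethyl member. Left-hand side, for both members: the azimine, a chain of N4, N9 and N7 with a methyl group on N4, a methyl group on N9 and a trifluoroacetyl group on N7, drawn with a positive charge on N9 and a negative charge on N7. Beside it stands the alkyne, with the hydrogen on C8 and the changed group on C6. Right-hand side: one molecule per member, a five-membered ring of N4, N9, N7, C8 and C6, drawn with no formal charges. Two bonds are new there, N4-C6 and N7-C8, and they close the ring. No connection between two atoms is gone. N4-N9 is drawn double on the left-hand side and drops to a single bond, and C6-C8 is drawn triple on the left-hand side and double on the right-hand side. The changed group is bonded directly to C6 on both sides: through a ring carbon in the 3-pyridyl member, through its methylene carbon in the methoxymethyl member. C6 is itself an atom whose bonds change, and in the ring it is bonded to N4 and C8 with the group as its third neighbour.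

At neither level is a structure relaxed again: reactants and products stand as optimised at B3LYP-D3(BJ)/def2-SVP; which member has the lower, that is the more negative, reaction energy is said only for differences above 1.0 kcal/mol; the four reaction energies are electronic energies, computed for the gas phase; either member's reaction energy is a difference between the separate, relaxed molecules of the two sides: right-hand side less left-hand side.

The 3-pyridyl member has a reaction energy of -65.3 kcal/mol at B3LYP-D3(BJ)/def2-SVP, the methoxymethyl member one of -68.1 kcal/mol; the difference comes to 2.8 kcal/mol, and the lower value belongs to the methoxymethyl member.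

At B3LYP-D3(BJ)/def2-TZVP the 3-pyridyl member shows a reaction energy of -54.9 kcal/mol, the methoxymethyl member one of -56.3 kcal/mol, so that the methoxymethyl member lies 1.4 kcal/mol lower.

Run the methoxymethyl member's reaction forwards and the 3-pyridyl member's backwards, on paper: the energy of that exchange is the methoxymethyl member's reaction energy less the 3-pyridyl member's.

Putting B3LYP-D3(BJ)/def2-TZVP in place of B3LYP-D3(BJ)/def2-SVP shifts the 3-pyridyl member's reaction energy by +10.4 kcal/mol and the methoxymethyl member's by +11.8 kcal/mol; the difference between the two changes by 1.4 kcal/mol, from -2.8 kcal/mol to -1.4 kcal/mol.

From 390 reactions of this class 590 pairs were formed and counted: one reaction energy shifts by 9.5 kcal/mol and a pair's difference by 1.1 kcal/mol (median sizes); in eight pairs out of ten the difference changes by 1.8 kcal/mol at most; ranking is possible at B3LYP-D3(BJ)/def2-SVP for 463 pairs: at B3LYP-D3(BJ)/def2-TZVP the ranking comes out the same in 425, opposite in none, too close to call in 38; this pair was itself counted for the class.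

On a further pair from this class, estimate the difference at B3LYP-D3(BJ)/def2-TZVP by the one at B3LYP-D3(BJ)/def2-SVP; eight times out of ten the two lie within 1.8 kcal/mol; of the 463 ranked pairs the ranking survives in 425; for a single reaction energy the median shift is 9.5 kcal/mol: at least twice a difference's 1.1 kcal/mol; the 1.8 kcal/mol reflects how the differences scatter, not how accurate either level is.

This pair: a change of 1.4 kcal/mol in the difference, within the 1.8 kcal/mol that covers eight pairs in ten; and the methoxymethyl member keeps the lower reaction energy from B3LYP-D3(BJ)/def2-SVP to B3LYP-D3(BJ)/def2-TZVP.

How often such an estimate holds was counted on some computed cases of the class; for further cases it may hold less often.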